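Bonds to make and break, named by their labels, in this step: `[H]/[N:7]=[NH+:8]\[C-:6](C)O.C[CH3:4]>>C[C:6](O)([NH:8][NH2:7])[CH2:4]C`. A carbon-carbon bond forms, a hydrogen-nitrogen bond forms, a carbon-hydrogen bond breaks and a nitrogen-nitrogen double bond becomes a single bond: this step and the other members of its class, steps that start from two molecules, taken from a public data set and computed anew, share this pattern of bonds. In the steps of one class the same bonds change and the same ones share an atom; the members have at most 9 non-hydrogen atoms. C6-C4 forms, N7-H4 forms and C4-H4 breaks: H4 leaves carbon C4 for nitrogen N7, and C4 becomes a substituent on C6. One molecule, `[H]/[N:7]=[NH+:8]\[C-:6](C)O`, is an open chain with two formal charges of opposite sign and no net charge. C6 carries the negative charge and bears a methyl group and a hydroxyl group, and a single bond joins it to N8. N8 carries the positive charge and one hydrogen, and is double-bonded to N7, the terminal nitrogen, which has one hydrogen of its own. The partner, `C[CH3:4]`, is ethane: H4 is one of the three hydrogens on C4, and the one carbon neighbour of C4 is the other methyl carbon. The product, `C[C:6](O)([NH:8][NH2:7])[CH2:4]C`, has no formal charges. C6 now has four non-hydrogen neighbours: the methyl carbon, the hydroxyl oxygen, N8 and C4. C4 is the methylene end of an ethyl group on C6, and N7 is a terminal amino nitrogen with two hydrogens, the former H4 among them, joined to N8 by a single bond. The geometries come from B3LYP-D3(BJ)/def2-SVP; the barriers, electronic energies in the gas phase, count from the separated molecules. At B3LYP/def2-SVP this step's barrier is 36.7 kcal/mol, at B3LYP-D3(BJ)/def2-SVP 31.1 kcal/mol: a move by -5.6 kcal/mol. The 44 steps of its class computed alike show -5.6 kcal/mol in the median for that change, eight of ten between -6.8 kcal/mol and -4.4 kcal/mol: this step lies inside that span. For a next step of this class computed alike, add the class's median to its barrier at B3LYP/def2-SVP and allow 1.2 kcal/mol either way for the barrier at B3LYP-D3(BJ)/def2-SVP: of the steps counted, eight of ten or more bear that out. This step's own barriers, 36.7 kcal/mol at B3LYP/def2-SVP and 31.1 kcal/mol at B3LYP-D3(BJ)/def2-SVP, differ by 5.6 kcal/mol; adding the median gives 31.1 kcal/mol and leaves 0.0 kcal/mol: within the allowance. This step is itself among the 44 steps counted.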